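The bonds to be made and broken all stand in this drawing: `O=[c:9]1[o:1][n:4][c:5](-[c:3]2ccc(-c3ccccc3Cl)s2)[o:7]1>>O=[C:9]=[O:1].Clc1ccccc1-c1cc[c:3]([N:4]=[C:5]=[O:7])s1`. Look at the left side. A five-membered ring runs through C9, O1, N4, C5 and O7. C5 carries the sulfur ring through C3, and C9 carries an oxygen outside the ring. What has to change? C3-N4 forms, so the sulfur ring ends up on nitrogen. Three bonds break: C3-C5, N4-O1 and C9-O7. C5-O7 rises to a double bond, and so does O1-C9. On the right you find C9 and O1 in carbon dioxide, while N4, C5 and O7 make up the isocyanate group on C3. The chlorophenyl group keeps its place on the sulfur ring.

As drawn, from left to right, this step is a loss of carbon dioxide from a dioxazolone to an isocyanate (the Lossen type).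

Where do the structures come from? The saddle point and the minima on both sides were optimised at B3LYP-D3(BJ)/def2-SVP, in the gas phase. Every other level you meet today is a single point on those structures. So you have two open questions. How high is the barrier at the level of the geometry? And what does each of the other levels give on the same structures?

Take the convention now: unless something else is named, barriers are counted from the reactant at its lowest located minimum and given in electronic energy, in the gas phase, at B3LYP-D3(BJ)/def2-SVP.

How high is the pass, then? The calculation arrives at a barrier of 40.8 kcal/mol at B3LYP-D3(BJ)/def2-SVP in the gas phase, in electronic energy, above the reactant at its lowest located minimum. And the two sides of the reaction? For those you have a reaction energy of -38.9 kcal/mol at B3LYP-D3(BJ)/def2-SVP in the gas phase, in electronic energy, between the separate, relaxed molecules of the two sides.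

Now keep the structures and change the level. What does the first single point say of the barrier? Here you read a barrier of 40.4 kcal/mol at B3LYP/6-31G(d)//B3LYP-D3(BJ)/def2-SVP in the gas phase, in electronic energy, above the reactant at its lowest located minimum. The two sides come out with a reaction energy of -36.6 kcal/mol at B3LYP/6-31G(d)//B3LYP-D3(BJ)/def2-SVP in the gas phase, in electronic energy, between the separate, relaxed molecules of the two sides. What is the shift? With B3LYP-D3(BJ)/def2-SVP as the reference, B3LYP/6-31G(d)//B3LYP-D3(BJ)/def2-SVP moves the barrier, counted from the reactant at its lowest located minimum, by no more than 0.4 kcal/mol, in electronic energy in the gas phase: the two values count as about the same.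

Next comes a second single point on the same structures. For the barrier you get a barrier of 44.7 kcal/mol at ωB97M-V/def2-TZVP//B3LYP-D3(BJ)/def2-SVP in the gas phase, in electronic energy, above the reactant at its lowest located minimum. The two sides stand at a reaction energy of -35.1 kcal/mol at ωB97M-V/def2-TZVP//B3LYP-D3(BJ)/def2-SVP in the gas phase, in electronic energy, between the separate, relaxed molecules of the two sides. Which way does the shift go this time? With B3LYP-D3(BJ)/def2-SVP as the reference, ωB97M-V/def2-TZVP//B3LYP-D3(BJ)/def2-SVP gives a barrier, counted from the reactant at its lowest located minimum, that is 3.9 kcal/mol higher, in electronic energy in the gas phase.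

One more single point remains. Here you have a barrier of 45.8 kcal/mol at ωB97X-D/def2-TZVP//B3LYP-D3(BJ)/def2-SVP in the gas phase, in electronic energy, above the reactant at its lowest located minimum. For the two sides, you find a reaction energy of -39.5 kcal/mol at ωB97X-D/def2-TZVP//B3LYP-D3(BJ)/def2-SVP in the gas phase, in electronic energy, between the separate, relaxed molecules of the two sides. And the shift here? With B3LYP-D3(BJ)/def2-SVP as the reference, ωB97X-D/def2-TZVP//B3LYP-D3(BJ)/def2-SVP gives a barrier, counted from the reactant at its lowest located minimum, that is 5.0 kcal/mol higher, in electronic energy in the gas phase.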